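How high is the barrier for this step, `c1ccc(N2CCN(CC2)CCC[N:8]2C[C@H]3CCCN3C2)c(OC)c1.C[CH2:3][Br:5]>>COc1ccccc1N1CCN(CCC[N@@+:8]2([CH2:3]C)C[C@H]3CCCN3C2)CC1.[Br-:5]`, and what do its two changing bonds look like at the transition state?

The forecaster's first thought on seeing the structures was that two neutral partners would become an ion pair. The drawing shows a substitution of halide by a tertiary amine.

Let us read the drawing patiently. N8 belongs to a five-membered ring that holds a second nitrogen, and a propyl chain links N8 to a piperazine ring with a methoxyphenyl group. On the other side stands bromoethane, whose C3 carries the bromine. N8-C3 forms and C3-Br5 breaks. The product side has a positive charge on N8 beside a bromide ion.

Now follow the forecaster's reasoning about the height. The forecaster reasoned that separating the two charges should cost a good deal of energy. It argued that the neighbouring ring nitrogen should slightly reduce the electron density on N8. The forecaster expected the tied-back ring to leave N8 somewhat more open to attack. The methyl group on C3 should raise the barrier. Against this, the forecaster thought that the large substrate should help to stabilize the developing charge. Weak contacts from the flexible chain to the departing bromide should lower the barrier a little.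

Then come the two bonds. The forecaster reasoned that the separating charges would hold together only by their own attraction. It expected a strongly stretched carbon-bromine bond at the saddle point for that reason. It also expected the forming bond to remain noticeably longer than its final length.

Now we can turn to the calculation. Both geometries and energies were taken from OrbMol v2, which is a neural network potential. Energies are gas-phase electronic energy, measured from the complex of the two partners, if nothing else is said.

For this step, the calculation arrives at a barrier of 24.6 kcal/mol. The blind guess of 23.0 kcal/mol for the barrier lies 1.6 kcal/mol under the calculated value. A single starting conformer stands behind the barrier.

Next, how far have the two bonds changed? The charges and the Wiberg bond orders are those of GFN2-xTB. The calculated structure has N8-C3 with a bond order of 0.32 at the saddle and C3-Br5 with a bond order of 0.54.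

For the new bond, the optimised structures give an N8-C3 distance of 1.51 Å in the path's last minimum and N8-C3 measuring 2.03 Å at the saddle point. The guess of 2.05 Å for N8-C3 is 0.02 Å longer than the calculated value.

For the bond to bromine, the computation finds C3-Br5 of length 1.96 Å at the start of the path and C3-Br5 measuring 2.51 Å in the transition state. The forecast of 2.50 Å for C3-Br5 is 0.01 Å shorter than the calculated value. The potential approximates ωB97M-V in def2-TZVPD.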